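In `CCC(=O)[N-:6][N+:3](C)=[CH2:4].C1CC1[C:7]#[CH:1]>>CCC(=O)[N:6]1[N:3](C)[CH2:4][CH:1]=[C:7]1C1CC1`, a propanoyl group sits on N6, a methyl group sits on N3, and a cyclopropyl group sits on C7. As drawn, from left to right, this step is a 1,3-dipolar cycloaddition of an azomethine imine to an alkyne. The azomethine imine `[CH2:4]=[N+:3](C)[N-:6]C(=O)CC` is a neutral molecule with separated formal charges: N6 carries the negative charge and N3 the positive one. N3 is bonded to N6 and doubly bonded to C4, a methylene end with two hydrogens. The alkyne `[CH:1]#[C:7]C1CC1` is terminal: C1 carries a hydrogen, and the triple bond joins it to C7. The product `CCC(=O)[N:6]1[C:7](C2CC2)=[CH:1][CH2:4][N:3]1C` has no formal charges and is built on a five-membered ring of two adjacent nitrogens and three carbons. On the product side, C4-C1 and N6-C7 are new bonds, each of them single. C4-N3 drops to a single bond. C1-C7 drops to a double bond. No bond between two atoms is lost outright. N6 in the product is bonded to three atoms: the carbonyl carbon, N3 and C7. C7 is an alkene carbon of the ring and holds both N6 and the cyclopropyl group. By reaction energy is meant the difference between the separate, relaxed molecules of the two sides; all energies are electronic energies in the gas phase; the geometries come from B3LYP-D3(BJ)/def2-SVP and stay the same at both levels. From M06-2X/def2-TZVP to ωB97M-V/def2-TZVP this step's reaction energy goes from -59.5 kcal/mol to -63.1 kcal/mol, a shift of -3.6 kcal/mol. Among the 137 steps counted for this class, shifts run from -4.0 kcal/mol to -2.5 kcal/mol in eight cases of ten, with a median of -3.2 kcal/mol; this step is among those counted and lies inside that span. As to a further step of the class, take 3.2 kcal/mol off the value at M06-2X/def2-TZVP, and the result estimates that step's reaction energy at ωB97M-V/def2-TZVP, allowing 0.8 kcal/mol (how far that span reaches from its median); that margin is on the change of level alone. For this step the rule yields -59.5 kcal/mol less 3.2 kcal/mol, that is -62.7 kcal/mol, where ωB97M-V/def2-TZVP gives -63.1 kcal/mol, a gap of 0.4 kcal/mol, inside the margin.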